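A: On seeing `C[N:2]1[O:9][NH:7][CH2:1][C:6]1=O`, the forecaster thought of a five-membered ring that would come apart in one act. The ring holds N2, O9, N7, C1 and C6. C1-N7 breaks and N2-C6 breaks, and what is left is `[CH2-]C#[O+]` on one side and `[H]/N=[O+]\[N-]C` on the other.

B: Which atoms end up where?

A: C1 and C6 stay joined and keep the carbonyl oxygen. N7, O9 and N2 stay a chain of three, with the methyl group still on N2 and the hydrogen still on N7. As drawn, C1 bears a formal negative charge in the small fragment, and N2 bears one in the chain.

B: And what did the forecaster make of the cost?

A: The forecaster reasoned that two bonds had to be paid for, one of them an amide-type bond. It reasoned that the fragments gained would both be rich in energy, and that the ring itself would offer no push. The forecaster concluded that the saddle point should come late, with both breaking bonds stretched.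

B: Stretched alike?

A: The forecaster expected them to differ. It reasoned that C1-N7 would be the weaker bond, since it joins a saturated carbon to a nitrogen that itself carries oxygen. C1-N7 was therefore expected to be the longer of the two at the saddle point. The forecaster thought that N2-C6 would be stiffened by the nitrogen lone pair leaning into the carbonyl group, so that it should be stretched less. For the barrier, the forecaster argued from the unfavourable energy balance and from the amide bond that had to be broken with no medium to help.

B: Then to the geometry. Where do the two bonds start?

A: The optimised ring has a C1-N7 distance of 1.46 Å at the reactant end of the path and an N2-C6 distance of 1.37 Å.

B: And C1-N7 at the top of the path?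

A: There the structure shows a C1-N7 distance of 2.30 Å at the transition state. The forecast of 2.15 Å for C1-N7 was 0.15 Å too short, which counts as a hit.

B: The amide-type bond next.

A: The same structure has an N2-C6 distance of 2.27 Å. On that distance, the forecast of 1.95 Å for N2-C6 was 0.32 Å too short.

B: Lengths are one gauge. How much bonding is left across the two gaps?

A: A word on definitions: the charges are IAO charges and the bond orders are of Wiberg's kind, in the IAO basis, at B3LYP-D3(BJ)/def2-SVP. Across the gaps the analysis leaves a bond order of 0.32 for C1-N7 at the transition state and a bond order of 0.25 for N2-C6. Put side by side, the bond order of N2-C6 at the transition state, 0.25, is smaller than that of C1-N7, 0.32.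

B: What of the bonds that stay?

A: Between the two carbons there is a bond order of 1.49 for C1-C6 at the transition state. In the chain of three one finds a bond order of 1.28 for N7-O9 and a bond order of 1.15 for N2-O9.

B: Does the charge move toward the atoms that are drawn negative in the fragments?

A: For the methylene carbon the analysis assigns a charge of -0.20 e on C1 at the reactant end of the path and a charge of -0.44 e on C1 at the transition state. The methylated nitrogen carries a charge of -0.05 e on N2 at the reactant end of the path and a charge of -0.21 e on N2 at the transition state.

B: How far along is each breaking bond, as a share of its whole change?

A: Bond by bond, C1-N7 has made 70% of its change in bond order, and N2-C6 has made 80% of its change in bond order. As a mean, the two breaking bonds have made 75% of their change in bond order on average. The calculation also reports a synchronicity of 0.93 at the transition state, and the path has a single stage.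

B: Where on the path does that place the saddle point?

A: The blind forecast that the transition state would be late holds: the saddle point is late.

B: Now the energies. By what convention?

A: The convention is this: unless something else is named, an energy here is an electronic energy at ωB97M-V/def2-TZVP on geometries from B3LYP-D3(BJ)/def2-SVP in the gas phase, and a barrier is counted from the minimum at the reactant end of the path. The two ends of the path are separated by a reaction energy of 79.2 kcal/mol in electronic energy between the minima at the two ends of the path at ωB97M-V/def2-TZVP//B3LYP-D3(BJ)/def2-SVP in the gas phase.

B: And the height of the saddle point at the other levels?

A: The geometry level itself yields a barrier in electronic energy above the minimum at the reactant end of the path at B3LYP-D3(BJ)/def2-SVP in the gas phase that comes to 81.4 kcal/mol. A second functional on the same geometries yields a barrier in electronic energy above the minimum at the reactant end of the path at M06-2X/def2-TZVP//B3LYP-D3(BJ)/def2-SVP in the gas phase that comes to 90.6 kcal/mol.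

B: And at the level that was asked about?

A: For that one the calculation arrives at a barrier in electronic energy above the minimum at the reactant end of the path at ωB97M-V/def2-TZVP//B3LYP-D3(BJ)/def2-SVP in the gas phase that comes to 89.4 kcal/mol. Set against it, the blind forecast of 47.0 kcal/mol for the barrier in electronic energy above the minimum at the reactant end of the path at ωB97M-V/def2-TZVP//B3LYP-D3(BJ)/def2-SVP in the gas phase was 42.4 kcal/mol too low.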